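Start with the groups on the reacting atoms in `C[S@@:9](=[O:3])[C:1](C)(CCCC#N)[CH3:6]>>C[S:9][OH:3].C[C:1](CCCC#N)=[CH2:6]`. The step drawn here, read from left to right, is a sulfoxide syn elimination. What do you see at sulfur? S9 carries a methyl group, the doubly bonded O3 and the carbon C1, and the drawing fixes the configuration at S9. What sits on C1? Besides S9, it bears two methyl groups and a chain of three methylene units that ends in a cyano group. One of those two methyl groups is C6, and one of its three hydrogens is named H6. Which bonds change? H6-C6 breaks, H6-O3 forms, and C1-S9 breaks. The sulfur-oxygen bond is drawn double on the left and single on the right. What do you have at the end? There are two molecules. In the small one, O3 now bears the former H6. In the other, C6-C1 rises to a double bond, C6 is a methylene end, and C1 bears the remaining methyl group and the cyano chain.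

Barriers from the reactant at its lowest located minimum, in electronic energy, in the gas phase, on geometries optimised at B3LYP-D3(BJ)/def2-SVP. This step's barrier is 33.6 kcal/mol at M06-2X/def2-TZVP and 34.8 kcal/mol at ωB97M-V/def2-TZVP: it moves by +1.2 kcal/mol. In its class the 121 steps computed alike have a median move of +1.5 kcal/mol; the middle eight tenths reach from +1.0 kcal/mol to +1.8 kcal/mol: this step lies inside that span. What carries over to a next step computed alike is the barrier at M06-2X/def2-TZVP plus the class's median, with an allowance of 0.5 kcal/mol, as an estimate of the barrier at ωB97M-V/def2-TZVP: in eight of ten cases or more a counted step stayed within the allowance. With no median added, this step's two barriers, 33.6 kcal/mol and 34.8 kcal/mol, are 1.2 kcal/mol apart; the sum comes to 35.1 kcal/mol with the median, 0.3 kcal/mol away: within the allowance. This step is one of the 121 steps counted.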